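The bonds to be made and broken are read from the reaction as drawn: `O=c1o[cH:5][cH:7][cH:6][c:2]1F.FC(F)(F)c1ccc([C:8]#[CH:1])cc1>>O=C1O[C@@H:5]2[CH:7]=[CH:6][C@@:2]1(F)[C:8](c1ccc(C(F)(F)F)cc1)=[CH:1]2`. The step drawn here, read from left to right, is a Diels-Alder reaction of a 2-pyrone with an alkyne. Two bonds form, C2-C8 and C5-C1, and each joins a ring carbon of the pyrone to a carbon of the alkyne. No bond breaks outright; the remaining changes are changes of bond order. The pyrone `O=c1o[cH:5][cH:7][cH:6][c:2]1F` is a six-membered ring of five carbons and one oxygen. The ring oxygen is bonded to C5 and to the carbonyl carbon, and the carbonyl carbon is bonded to C2. From C5 the ring runs on through C7 and C6 to C2. C5, C7 and C6 each bear one hydrogen, and C2 bears a fluorine atom. The alkyne `[CH:1]#[C:8]c1ccc(C(F)(F)F)cc1` has a terminal carbon, C1, which bears one hydrogen, and an internal carbon, C8, which bears a phenyl ring with a trifluoromethyl group para to the alkyne. As drawn, C2 pairs with C8 and C5 pairs with C1: the fluorine-bearing ring carbon meets the aryl-bearing alkyne carbon, and the oxygen-bearing ring carbon meets the terminal alkyne carbon. C2-C6 and C7-C5 drop to single bonds, C6-C7 rises to a double bond, and C8-C1 drops from a triple to a double bond. The product `O=C1O[C@@H:5]2[CH:7]=[CH:6][C@@:2]1(F)[C:8](c1ccc(C(F)(F)F)cc1)=[CH:1]2` holds a new six-membered carbocycle of C2, C8, C1, C5, C7 and C6, bridged between C2 and C5 by the oxygen and carbonyl carbon of the lactone. C2 now bears the fluorine, the carbonyl carbon, C6 and C8, and C5 bears the ring oxygen, one hydrogen, C7 and C1. Electronic energies in the gas phase, barriers from the separated molecules; both levels on geometries from B3LYP-D3(BJ)/def2-SVP. From B3LYP-D3(BJ)/def2-SVP to ωB97M-V/def2-TZVP this step's barrier goes from 14.1 kcal/mol to 20.7 kcal/mol: by +6.6 kcal/mol. Of its class 163 steps are computed alike: for them that move has a median of +4.7 kcal/mol, and eight of ten lie between +4.0 kcal/mol and +7.1 kcal/mol: this step lies inside that span. The barrier at B3LYP-D3(BJ)/def2-SVP with the class's median added came within 2.4 kcal/mol of the barrier at ωB97M-V/def2-TZVP in eight of ten or more of these steps: allow for as much on a next step of the class. This step's own sum, 18.8 kcal/mol, misses its barrier at ωB97M-V/def2-TZVP by 1.9 kcal/mol: within the allowance; without the median added the miss is 6.6 kcal/mol; this step is itself among the 163 steps counted.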